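`C[c:10]1[n:3][n:6][cH:7][n:2][n:1]1.[CH2:11]=[CH2:4]>>C[C@@:10]12[N:3]=[N:6][C@@H:7]([N:2]=[N:1]1)[CH2:4][CH2:11]2`

`C[c:10]1[n:3][n:6][cH:7][n:2][n:1]1.O=[N+]([O-])[CH:11]=[CH2:4]>>C[C@:10]12[N:3]=[N:6][C@H:7]([N:2]=[N:1]1)[CH2:4][C@@H:11]2[N+](=O)[O-]`

The pair shown is made of two reactions of a single class: each time, from left to right as drawn, a Diels-Alder reaction of an azine with an alkene or allene.

The same azine stands on the left-hand side of the hydrogen member and of the nitro member: a six-membered ring of C10, N3, N6, C7, N2 and N1, with a methyl group on C10 and a hydrogen on C7. Its partner on that side is an alkene with the double bond C11-C4: ethene in the hydrogen member, nitroethene in the nitro member. On the right-hand side of each stands a single bicyclic molecule, with C10 and C7 as bridgeheads, joined by three bridges of two atoms each: N3-N6, N1-N2 and C11-C4. The right-hand side has two new bonds, C10-C11 and C7-C4. No link between two atoms is gone; the drawn order of some links changes. C11-C4 drops to a single bond, and each of C10-N1, C10-N3, N2-C7 and N6-C7 drops to a single bond. N1-N2 and N3-N6 each rise to a double bond. The one group that is changed stands on C11: a hydrogen in the hydrogen member, a nitro group in the nitro member. On both sides of the reaction it sits on C11 itself, an atom whose bonds change.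

Only the medium changes; the reaction energies stay electronic and at B3LYP-D3(BJ)/def2-SVP; both reaction energies are defined alike: the difference between the separate, relaxed molecules of the two sides, with the left-hand side subtracted; the same structures, those optimised in the gas phase, are used in both media; lower means more negative or less positive, and a lower member is named only where the two differ by more than 1.0 kcal/mol.

In the gas phase the reaction energy of the hydrogen member is -24.9 kcal/mol and that of the nitro member -21.1 kcal/mol; the hydrogen member's reaction energy is the lower of the two, by 3.8 kcal/mol.

The hydrogen member has a reaction energy of -24.8 kcal/mol in a conductor-like polarizable continuum model of acetonitrile, the nitro member one of -19.3 kcal/mol; the difference comes to 5.5 kcal/mol, and the lower value belongs to the hydrogen member.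

Run the nitro member's reaction forwards and the hydrogen member's backwards, on paper: the energy of that exchange is the nitro member's reaction energy less the hydrogen member's.

Putting the conductor-like model of acetonitrile in place of the gas phase shifts the hydrogen member's reaction energy by +0.1 kcal/mol and the nitro member's by +1.8 kcal/mol; the difference was +3.8 kcal/mol and becomes +5.5 kcal/mol: a change of 1.7 kcal/mol.

Within the class (319 counted pairs from 277 reactions), one reaction energy shifts by 1.5 kcal/mol and a pair's difference by 0.7 kcal/mol (median sizes); in eight pairs out of ten the difference changes by 1.3 kcal/mol at most; a lower member can be named in the gas phase in 233 pairs: in the conductor-like model of acetonitrile the same member is lower in 207, the other in none, and the call is too close in 26; this pair is one of the pairs counted for the class.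

For one more pair from the class, take the difference as it stands in the gas phase and use that value in the conductor-like model of acetonitrile: eight pairs out of ten stay within 1.3 kcal/mol; of the 233 ranked pairs the ranking survives in 207; a difference changes by 0.7 kcal/mol in the median, a reaction energy on its own shifts by 1.5 kcal/mol: at least twice as much; the accuracy of the continuum model is not what these counts test.

Carried over unchanged, this pair's difference would be off by 1.7 kcal/mol, outside the 1.3 kcal/mol allowed; in the gas phase as in the conductor-like model of acetonitrile, the lower reaction energy belongs to the hydrogen member.

How often such an estimate holds was counted on some computed cases of the class; for further cases it may hold less often.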